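Notes to self on the cycloaddition `C=C/C=C/[c:9]1o[cH:5][cH:2][cH:3]1.C[N:1]=[O:4]>>C=C/C=C/[C@@:9]12O[C@@H:5]([CH:2]=[CH:3]1)[N:1](C)[O:4]2`. Start with the groups as drawn. The furan `C=C/C=C/[c:9]1[cH:3][cH:2][cH:5]o1` carries a butadienyl chain on C9, the ring carbon next to the ring oxygen. The other carbon next to that oxygen, C5, bears only a hydrogen, and so do C2 and C3. In `C[N:1]=[O:4]` the nitrogen N1 holds a methyl group and is doubly bonded to O4, which has no other neighbour.

What has to happen to reach `C=C/C=C/[C@:9]12[CH:3]=[CH:2][C@H:5](O1)[N:1](C)[O:4]2`? Two bonds form: C5-N1 forms and C9-O4 forms, so nitrogen goes to the unsubstituted carbon and oxygen to the carbon with the chain. Inside the old furan, C5-C2 drops to a single bond, C3-C9 drops to a single bond, and C2-C3 rises to a double bond. N1-O4 drops to a single bond. The side chain keeps its two double bonds as drawn and is a spectator in the bookkeeping. The product is bicyclic, with the furan oxygen bridging C5 and C9.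

At the saddle point the reacting atoms form a ring of six atoms, and the approach is endo. Saddle point and minima were optimised at B3LYP-D3(BJ)/def2-SVP in the gas phase; every other level is a single point on those structures.

Questions to keep open while reading on. How high is the barrier at the level of the geometries? By how much does the number differ at each of the other three levels? On which side of zero does the reaction energy come out at each of them?

Convention before any energy: unless something else is named, an energy here is an electronic energy at B3LYP-D3(BJ)/def2-SVP in the gas phase, and a barrier is counted from the separated molecules.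

Shifts come before the absolute values, taken level by level. Set against B3LYP-D3(BJ)/def2-SVP, ωB97M-V/def2-TZVP//B3LYP-D3(BJ)/def2-SVP raises the barrier, counted from the separated molecules, by 2.3 kcal/mol, both in electronic energy in the gas phase. Next level: set against B3LYP-D3(BJ)/def2-SVP, ωB97X-D/6-311+G(d,p)//B3LYP-D3(BJ)/def2-SVP raises the barrier, counted from the separated molecules, by 2.8 kcal/mol, both in electronic energy in the gas phase. Same functional name with the other basis set: set against B3LYP-D3(BJ)/def2-SVP, ωB97X-D/def2-TZVP//B3LYP-D3(BJ)/def2-SVP raises the barrier, counted from the separated molecules, by 4.6 kcal/mol, both in electronic energy in the gas phase.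

Now the barriers themselves, in that same order: on the geometries optimised at B3LYP-D3(BJ)/def2-SVP, the saddle point's and those of the minima on both sides, the barrier in electronic energy above the separated molecules in the gas phase comes to 15.3 kcal/mol at B3LYP-D3(BJ)/def2-SVP, 17.6 kcal/mol at ωB97M-V/def2-TZVP, 18.0 kcal/mol at ωB97X-D/6-311+G(d,p) and 19.8 kcal/mol at ωB97X-D/def2-TZVP.

Reaction energies get their own paragraph. The optimisation level has a 3.1 kcal/mol reaction energy in electronic energy between the separate, relaxed molecules of the two sides at B3LYP-D3(BJ)/def2-SVP in the gas phase. The calculation then finds a -3.4 kcal/mol reaction energy in electronic energy between the separate, relaxed molecules of the two sides at ωB97M-V/def2-TZVP//B3LYP-D3(BJ)/def2-SVP in the gas phase. After that comes a 0.4 kcal/mol reaction energy in electronic energy between the separate, relaxed molecules of the two sides at ωB97X-D/6-311+G(d,p)//B3LYP-D3(BJ)/def2-SVP in the gas phase. The remaining entry for my notes is a 1.9 kcal/mol reaction energy in electronic energy between the separate, relaxed molecules of the two sides at ωB97X-D/def2-TZVP//B3LYP-D3(BJ)/def2-SVP in the gas phase.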